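The question is how high the barrier of the step `c1(c([nH]c(C(c2ccc(Br)cc2)=O)c1-c1cccc2c1[cH:1][c:7](OC)cc2)N)C(NCc1cc(F)c(F)cc1)=O.[CH3:4]>>c1c(F)c(cc(CNC(c2c(N)[nH]c(c2C2=CC=CC3=CC=[C:7]([C@@H:1]([CH3:4])[C]23)OC)C(=O)c2ccc(Br)cc2)=O)c1)F` stands and what its transition state looks like.

As drawn, C1 is a ring carbon carrying one hydrogen. Its neighbour C7 carries the methoxy group. The other neighbour of C1 is a ring-fusion carbon, and the next carbon round the second ring carries a pyrrole substituent. That pyrrole ring also bears an amino group and an amide. C4 is the carbon of the methyl radical. One bond forms, C1-C4. In the product, C7-C1 drops to a single bond. As drawn, the step is an attack of a small carbon radical at a carbon of a six-membered aromatic ring.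

The forecaster reasoned that the attacked carbon is an alpha position, which should cost less ring stabilisation than a carbon of benzene. It reasoned that the methoxy group and the peri pyrrole substituent would roughly cancel. It expected a barrier under that of methyl addition to benzene. The forecaster expected an exothermic step with an early transition state, and it expected the forming bond to remain long there.

How far apart are the two reacting carbons at the transition state? The computed structure has C1-C4 of length 2.27 Å at the transition state. The forecast of 2.31 Å for C1-C4 is 0.04 Å longer than the calculated value. The ring bond shows C7-C1 of length 1.37 Å at the reactant end, C7-C1 at 1.39 Å in the transition structure and C7-C1 at 1.50 Å at the path's product end. The new bond measures C1-C4 at 1.55 Å at the product end of the path.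

How high is the barrier? For the energies, the zero is the isolated molecules, in gas-phase electronic energy. Behind both energies and geometries stands the neural network potential OrbMol v2. The calculation yields a barrier of 3.5 kcal/mol. The blind guess of 6.5 kcal/mol for the barrier lies 3.0 kcal/mol over the calculated value. Across the whole step the computation yields a reaction energy of -29.2 kcal/mol, between the separated, relaxed molecules of the two sides. The path was traced from a single initial conformer. The potential approximates ωB97M-V/def2-TZVPD. To match DFT on like steps, the energy of the separated reactants was raised by four tenths of a kcal/mol.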